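`Br/[CH:4]=[CH:5]/[CH:3]=[CH2:2].C=CC(=O)[CH:9]=[CH2:1]`

Notes to self on what I mean when I write down the barrier for this cycloaddition.

The bonds change within a ring of six atoms at the transition state: C1, C9, C2, C3, C5 and C4. The diene is `Br/[CH:4]=[CH:5]/[CH:3]=[CH2:2]`, with bromine on C4. Its partner is `C=CC(=O)[CH:9]=[CH2:1]`, a ketone carrying a vinyl group on each side of the carbonyl; only the C9 and C1 vinyl group reacts, and C9 is the carbon next to the carbonyl. Two new bonds: C2-C9 forms and C4-C1 forms. C2-C3, C5-C4 and C9-C1 each drop to a single bond. C3-C5 rises to a double bond. The product is `C=CC(=O)[C@@H:9]1[CH2:2][CH:3]=[CH:5][C@@H:4](Br)[CH2:1]1`, a cyclohexene with the bromine on C4 and the acyl group on C9. The saddle point is the exo one, with the diene s-cis.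

Questions before I quote anything. How high is the saddle point? Counted from where? How does the number depend on the level used on these same geometries?

Convention for these notes: what follows is electronic energy at ωB97M-V/def2-TZVP on geometries from B3LYP-D3(BJ)/def2-SVP in the gas phase wherever nothing else is named, with each barrier counted from the separated molecules.

In that convention the calculation gives a 15.7 kcal/mol barrier in electronic energy above the separated molecules at ωB97M-V/def2-TZVP//B3LYP-D3(BJ)/def2-SVP in the gas phase.

Now the starting point. The two molecules form a complex on the way to the saddle point, and that complex is a zero of its own. Counting from it, I get an 18.3 kcal/mol barrier in electronic energy above the complex of the two partners at ωB97M-V/def2-TZVP//B3LYP-D3(BJ)/def2-SVP in the gas phase. Same saddle point, two numbers, both legitimate, and I have to say which one I am quoting.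

At the level of the geometry itself, counted from the complex of the two partners the barrier in electronic energy at B3LYP-D3(BJ)/def2-SVP in the gas phase is 4.5 kcal/mol higher than counted from the separated molecules. Keep basis-set superposition in mind: with a double-zeta basis, partners that sit close use each other's basis functions, so the complex and the saddle point both come out a few kcal/mol too low relative to the separated molecules.

Then the level of theory, geometries frozen. Side by side, with the saddle point and the minima on both sides kept as optimised at B3LYP-D3(BJ)/def2-SVP, the barrier in electronic energy above the separated molecules in the gas phase comes to 9.3 kcal/mol at B3LYP-D3(BJ)/def2-SVP, 8.7 kcal/mol at B3LYP-D3(BJ)/6-31G(d), 9.6 kcal/mol at PBE0-D3(BJ)/def2-TZVP and 15.7 kcal/mol at ωB97M-V/def2-TZVP. For the shifts against the geometry's own level: set against B3LYP-D3(BJ)/def2-SVP, B3LYP-D3(BJ)/6-31G(d)//B3LYP-D3(BJ)/def2-SVP moves the barrier, counted from the separated molecules, by 0.7 kcal/mol, which counts as about the same, both in electronic energy in the gas phase. Likewise, set against B3LYP-D3(BJ)/def2-SVP, PBE0-D3(BJ)/def2-TZVP//B3LYP-D3(BJ)/def2-SVP moves the barrier, counted from the separated molecules, by 0.3 kcal/mol, which counts as about the same, both in electronic energy in the gas phase.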